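`Brc1ccc(C[C:1]#[CH:3])cc1.Cl[B:5](Cl)[Cl:6]`

The bonds to settle are C1-B5, C3-Cl6 and B5-Cl6, in this reaction: `Brc1ccc(C[C:1]#[CH:3])cc1.Cl[B:5](Cl)[Cl:6]>>Cl[B:5](Cl)/[C:1](Cc1ccc(Br)cc1)=[CH:3]\[Cl:6]`. C1-B5 forms, C3-Cl6 forms and B5-Cl6 breaks. On the left, C1 and C3 are the two alkyne carbons: C1 carries the bromobenzyl group and C3 carries the hydrogen. B5 holds three chlorines, and Cl6 is the one that moves across to C3. On the right, boron keeps the other two chlorines, and C1-C3 is drawn as a double bond. The carbon-bromine bond on the ring stays as it is.

The step drawn here, read from left to right, is a haloboration of an alkyne, boron and the halogen adding to one side over four centres.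

Anyone planning this step wants to know a few things. How high is the pass between the two sides? Which figure do I quote for it, when one saddle point can be priced in several kinds of energy and at several levels of theory? And where does the step land?

Start with the plain figure. Energies are given in electronic energy at ωB97M-V/def2-TZVP//B3LYP-D3(BJ)/def2-SVP in the gas phase and a barrier is counted from the separated molecules, unless something else is named. On that count the step has a barrier of 18.1 kcal/mol in electronic energy above the separated molecules at ωB97M-V/def2-TZVP//B3LYP-D3(BJ)/def2-SVP in the gas phase.

Now go through the kinds of energy in turn. The first entry on the list is a barrier of 18.7 kcal/mol in electronic energy with zero-point energy above the separated molecules at ωB97M-V/def2-TZVP//B3LYP-D3(BJ)/def2-SVP in the gas phase. Going from electronic energy to electronic energy with zero-point energy at B3LYP-D3(BJ)/def2-SVP in the gas phase moves the barrier, counted from the separated molecules, by 0.6 kcal/mol: the two values count as about the same.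

The enthalpy of activation is the heat content of the saddle point minus that of the separated starting molecules. Here the calculation has a barrier of 18.3 kcal/mol in enthalpy above the separated molecules at ωB97M-V/def2-TZVP//B3LYP-D3(BJ)/def2-SVP in the gas phase. Going from electronic energy to enthalpy at B3LYP-D3(BJ)/def2-SVP in the gas phase moves the barrier, counted from the separated molecules, by 0.2 kcal/mol: the two values count as about the same.

The harmonic treatment gives a barrier of 32.0 kcal/mol in free energy (harmonic, 1 atm) above the separated molecules at ωB97M-V/def2-TZVP//B3LYP-D3(BJ)/def2-SVP in the gas phase. Going from electronic energy to free energy (harmonic, 1 atm) at B3LYP-D3(BJ)/def2-SVP in the gas phase raises the barrier, counted from the separated molecules, by 13.9 kcal/mol.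

The low modes can be handled another way, and that version comes to a barrier of 32.4 kcal/mol in free energy (low modes after Grimme, 1 atm) above the separated molecules at ωB97M-V/def2-TZVP//B3LYP-D3(BJ)/def2-SVP in the gas phase. Going from electronic energy to free energy (low modes after Grimme, 1 atm) at B3LYP-D3(BJ)/def2-SVP in the gas phase raises the barrier, counted from the separated molecules, by 14.3 kcal/mol.

The standard state is the remaining choice. Harmonic modes then give a barrier of 30.1 kcal/mol in free energy (harmonic, 1 M) above the separated molecules at ωB97M-V/def2-TZVP//B3LYP-D3(BJ)/def2-SVP in the gas phase. Going from electronic energy to free energy (harmonic, 1 M) at B3LYP-D3(BJ)/def2-SVP in the gas phase raises the barrier, counted from the separated molecules, by 12.0 kcal/mol. With the other handling of the low modes, the figure is a barrier of 30.5 kcal/mol in free energy (low modes after Grimme, 1 M) above the separated molecules at ωB97M-V/def2-TZVP//B3LYP-D3(BJ)/def2-SVP in the gas phase. Going from electronic energy to free energy (low modes after Grimme, 1 M) at B3LYP-D3(BJ)/def2-SVP in the gas phase raises the barrier, counted from the separated molecules, by 12.4 kcal/mol.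

Next, leave the structures alone and change only the method used to price them. Keeping the structures of the saddle point and of the minima on both sides as B3LYP-D3(BJ)/def2-SVP gave them, the barrier in electronic energy above the separated molecules in the gas phase is 12.9 kcal/mol at B3LYP-D3(BJ)/def2-SVP, 16.7 kcal/mol at M06-2X/6-31G(d), 20.6 kcal/mol at M06-2X/def2-TZVP, 10.3 kcal/mol at PBE0-D3(BJ)/def2-SVP and 18.1 kcal/mol at ωB97M-V/def2-TZVP. Taken one method at a time, going from B3LYP-D3(BJ)/def2-SVP to M06-2X/6-31G(d)//B3LYP-D3(BJ)/def2-SVP, in electronic energy in the gas phase, raises the barrier, counted from the separated molecules, by 3.8 kcal/mol. In the same way, going from B3LYP-D3(BJ)/def2-SVP to M06-2X/def2-TZVP//B3LYP-D3(BJ)/def2-SVP, in electronic energy in the gas phase, raises the barrier, counted from the separated molecules, by 7.7 kcal/mol. The third comparison is this: going from B3LYP-D3(BJ)/def2-SVP to PBE0-D3(BJ)/def2-SVP//B3LYP-D3(BJ)/def2-SVP, in electronic energy in the gas phase, lowers the barrier, counted from the separated molecules, by 2.6 kcal/mol.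

That leaves the landing point of the step. The path shows a -12.9 kcal/mol reaction energy in electronic energy between the minima at the two ends of the path at B3LYP-D3(BJ)/def2-SVP in the gas phase. The step ends with a -11.6 kcal/mol reaction energy in electronic energy between the minima at the two ends of the path at ωB97M-V/def2-TZVP//B3LYP-D3(BJ)/def2-SVP in the gas phase.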